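How does this nitrogen chain join up with propene, and how firm is the figure for the barrier of that step?

Let us begin with the drawing: `CC(=O)[N-:1]/[N+:6](C)=[N:4]/C.C[CH:3]=[CH2:9]>>CC(=O)[N:1]1[N:6](C)[N:4](C)[C@H:3](C)[CH2:9]1`. On the left stand two partners. The first is a chain of three nitrogens, N1, N6 and N4. N1 bears an acetyl group and a formal negative charge. N6, in the middle, bears a methyl group and a formal positive charge. N4, at the other end, bears a methyl group of its own and is joined to N6 by a double bond, whereas N1 is joined to N6 by a single bond. The second partner is propene, `[CH2:9]=[CH:3]C`. Its C3 carries the methyl group, and C9 is the methylene end of the double bond C3-C9.

Now look at the right-hand side. The product as drawn holds a five-membered ring of three nitrogens and two carbons, and it bears no formal charges. Walk round the ring: N1, N6, N4, C3, C9, and back to N1. The groups have stayed where they were, with the acetyl group on N1 and methyl groups on N6, N4 and C3, and C9 is still a methylene.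

Setting the two sides next to each other tells us which bonds must change. The two ends of the chain take new partners: N4-C3 forms, and N1-C9 forms. That pairs the methyl-bearing nitrogen N4 with the methyl-bearing carbon C3, and the acetyl-bearing nitrogen N1 with the methylene end C9. N4-N6 drops to a single bond, and C3-C9 drops to a single bond. N6 takes no new partner and stays in the middle of the chain. C3 is a stereocentre in the product, with the configuration drawn on the right. The calculation treats all these changes as one reaction step, with a transition state of endo shape.

Energies are electronic, at B3LYP-D3(BJ)/def2-SVP; the barrier is counted from the complex of the two partners; each number in a solvent rests on single points at the gas-phase geometries and is set against the gas phase; 0.5 kcal/mol or less counts as about the same. The calculation finds a barrier of 15.5 kcal/mol in the gas phase. In acetonitrile the conductor-like model raises the barrier by 1.2 kcal/mol and SMD raises it by 1.1 kcal/mol. In toluene the conductor-like model raises the barrier by 0.7 kcal/mol and SMD raises it by 0.3 kcal/mol: the second counts as about the same as in the gas phase. In the conductor-like model the barrier comes out about the same in acetonitrile and in toluene: 0.5 kcal/mol apart. By charge is meant the IAO charge. The labelled atoms are the nitrogens N1, N6 and N4 and the carbons C3 and C9; at them N4-C3 forms, N1-C9 forms, N4-N6 drops to a single bond and C3-C9 drops to a single bond. The labelled atoms bear 0.30 e less charge, whatever its sign, at the transition state than at the reactant end of the path. Take the 7,221 steps computed alike whose labelled atoms bear over 0.10 e less charge, signs aside, at the transition state: in every 100 of them acetonitrile in the conductor-like model lowers the barrier in 31, leaves it about the same in 37 and raises it in 32; this step is among the 32 with the higher barrier; in SMD acetonitrile raises this step's barrier.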